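`COC(=O)[C:9]1=[C:2](c2cccc(C#N)c2)[C@H:1]2O[C@@H:8]1[CH:4]=[CH:7]2`

A: C9 carries the methyl ester and C2 carries the phenyl ring with its meta cyano group, and these two carbons share a ring double bond.

B: What stands next to them?

A: C1 is bonded to C2, and C8 is bonded to C9. Each of these is a bridgehead carbon with one hydrogen, and a single oxygen links the two bridgeheads. The remaining link between them is C7 and C4, a plain alkene with one hydrogen on each carbon.

B: Write out the whole step with its labels.

A: Drawn with labels, the step is `COC(=O)[C:9]1=[C:2](c2cccc(C#N)c2)[C@H:1]2O[C@@H:8]1[CH:4]=[CH:7]2>>COC(=O)[c:9]1[c:2](-c2cccc(C#N)c2)[cH:1]o[cH:8]1.[CH:7]#[CH:4]`.

B: So one molecule gives two. Which pieces are they?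

A: The alkene bridge leaves as acetylene, `C#C`. What stays behind is the furan `COC(=O)c1cocc1-c1cccc(C#N)c1`, with the ester and the aryl ring on neighbouring ring carbons.

B: Which bonds have to go for that?

A: Two carbon-carbon bonds, and both hold the alkene bridge to the bridgeheads: C1-C7 breaks and C8-C4 breaks.

B: And the oxygen bridge?

A: Both of its carbon-oxygen bonds stay. The five-membered ring that holds the oxygen remains whole and becomes the furan ring.

B: The double bonds in that ring are drawn differently in the furan, though.

A: Yes. The reactant has one double bond in that ring, between the two substituted carbons. The furan has two, each running from a substituted carbon to a former bridgehead. The departing pair of carbons goes from a double bond to a triple bond. The ester and the aryl ring have no bond that changes.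

B: How high is the saddle point that connects all this?

A: Energies are electronic, at B3LYP-D3(BJ)/def2-SVP; the barrier is counted from the minimum at the reactant end of the path; each number in a solvent rests on single points at the gas-phase geometries and is set against the gas phase; 0.5 kcal/mol or less counts as about the same. The calculation finds a barrier of 37.4 kcal/mol in the gas phase.

B: In the conductor-like model acetonitrile raises the barrier by 0.2 kcal/mol and toluene raises it by 0.1 kcal/mol: both count as about the same as in the gas phase.

A: In SMD acetonitrile raises the barrier by 1.4 kcal/mol and toluene raises it by 1.5 kcal/mol.

B: For toluene SMD leaves the barrier 1.4 kcal/mol above the conductor-like model's, the larger of the two gaps between the models.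

A: The charges are IAO charges.

B: The labelled atoms are the bridgeheads C1 and C8, the substituted ring carbons C2 and C9, and the alkene carbons C4 and C7; C1-C7 and C8-C4 break, C1-C2 and C9-C8 rise to double bonds, C2-C9 drops to a single bond, and C4-C7 rises to a triple bond.

A: The labelled atoms bear about as much charge, whatever its sign, at the transition state as at the reactant end of the path.

B: Take 100 steps computed alike whose labelled atoms bear about as much charge, signs aside, at the transition state: acetonitrile in the conductor-like model lowers the barrier in 46 of them, leaves it about the same in 36 and raises it in 18; this step is among the 36 with about the same barrier; in SMD acetonitrile raises this step's barrier.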